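`CC[C@:9]1(c2ccc(C(C)=O)cc2)[CH2:3][C:2](=O)[O:1]1`

At issue are C3-C9, O1-C2, C3-C2 and C9-O1 in the reaction `CC[C@:9]1(c2ccc(C(C)=O)cc2)[CH2:3][C:2](=O)[O:1]1>>CC[C:9](c1ccc(C(C)=O)cc1)=[O:1].O=[C:2]=[CH2:3]`. The step drawn here, read from left to right, is a [2+2] cycloreversion of a beta-lactone to a ketene and a carbonyl compound.

The reactant `CC[C@:9]1(c2ccc(C(C)=O)cc2)[CH2:3][C:2](=O)[O:1]1` is a single molecule whose four-membered ring runs from C9 through C3, C2 and O1 and back to C9. C2 is the carbonyl carbon of the lactone: it carries a doubly bonded oxygen outside the ring and is joined to O1 and C3 inside it. C3 is a methylene carbon bonded to C2 and C9. O1 is the ring oxygen, singly bonded to C2 and C9. C9 is the quaternary carbon of the ring. Besides O1 and C3, it carries an ethyl group and a benzene ring, and with these four different substituents it is a stereocentre, drawn as one enantiomer. The benzene ring bears an acetyl group para to C9. The ethyl group, the benzene ring and the acetyl group lie outside the labelled atoms and are drawn unchanged on both sides of the arrow.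

Two ring bonds break, C3-C9 and O1-C2. These two bonds share no atom, and each of the two fragments holds two ring atoms. C3-C2 rises to a double bond, and C9-O1 rises to a double bond. One product is the ketone `CC[C:9](=[O:1])c1ccc(C(C)=O)cc1`, in which C9 is a carbonyl carbon bearing O1, the ethyl group and the benzene ring, with the stereocentre gone. The other is `[CH2:3]=[C:2]=O`, in which C2 carries double bonds to C3 and to its oxygen, and C3 is a terminal methylene carbon.

Both barriers count from the reactant at its lowest located minimum, at B3LYP-D3(BJ)/def2-SVP, with geometries and harmonic frequencies of that level, as an ideal gas at 298.15 K and 1 atm; in this class one molecule passes through the saddle point. From electronic to Gibbs free energy a barrier adds three changes: zero-point energy, thermal enthalpy, and entropy times minus the temperature. The barrier goes from 48.2 kcal/mol in electronic energy to 45.2 kcal/mol in free energy: by -3.0 kcal/mol. By itself the entropy term is -0.7 kcal/mol: on one molecule's way to the saddle point, translation and nearly all rotation stay as they were. 166 reactions counted for the class: a median correction of -3.4 kcal/mol, four in five between -4.2 kcal/mol and -2.7 kcal/mol; here it lies inside that range. Taking 3.4 kcal/mol off the electronic barrier of each of these reactions gave the one in free energy to within 0.8 kcal/mol in at least four cases in five: the margin to keep. 48.2 kcal/mol less 3.4 kcal/mol leaves 44.8 kcal/mol; computed: 45.2 kcal/mol; the gap, 0.4 kcal/mol, lies inside the margin. B3LYP-D3(BJ)/def2-SVP puts this step's electronic barrier too low: on the same geometries ωB97M-V/def2-TZVP gives 55.3 kcal/mol.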